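The forecaster thought of a cramped loop as soon as it saw the two structures. Let us put them on the board: `O=C(C[CH3:7])[C:4]#[N:5]` on the left, `O=C1C[CH2:7]/[C:4]1=[N:5]\[H]` on the right. Reading the drawings, C7-C4 forms and closes a carbon ring of four atoms. C7-H7 breaks, and N5-H7 forms on the nitrogen of the cyano group. The reacting atoms C7, H7, N5 and C4 make up a four-membered loop of their own.

The forecaster reasoned that a hydrogen shift through such a small loop would have poor orbital overlap, and it reasoned that this alone should make the climb very costly without a catalyst. It expected the closing of the small carbon ring to add to that cost, and it expected the product to lie above the reactant. The forecaster judged that the neighbouring carbonyl group would bring no relief, and it thought the methyl hydrogen would not move in a polar manner. The forecaster argued that the loop would force the four atoms into a tight arrangement like that of the product, so it expected a late transition state. It pictured the new carbon-carbon contact as a stretched single bond, and it pictured the carbon-hydrogen bond as clearly stretched at that point.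

Now we turn to the saddle point itself. The calculation gives 2.03 Å for C7-C4 and 1.36 Å for N5-H7 and 1.77 Å for C7-H7 at the transition state. For reference on the hydrogen, the calculation gives a C7-H7 distance of 1.10 Å at the reactant end of the path. We want to know how far each bond has come, and for that we need a convention: the bond orders are of Wiberg's kind, in the IAO basis and the charges are IAO charges, at B3LYP-D3(BJ)/def2-SVP. On that scale, C7-H7 stands at 87% of its change in bond order at the transition state, while C7-C4 stands at 37% of its change in bond order. For the bond to nitrogen, N5-H7 stands at 30% of its change in bond order. Averaging over them, the three forming and breaking bonds have made 51% of their change in bond order on average. What moves at the top of the hill? The calculation finds a single imaginary frequency of 1976i cm-1, and within that mode C7-H7 makes up 61% of the stretching of the three forming and breaking bonds in the imaginary mode. The hydrogen in flight carries 0.38 e on H7 at the transition state by the calculation.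

Next we ask how high the hill is, and here we fix our convention: unless something else is named, an energy here is an electronic energy at ωB97M-V/def2-TZVP on geometries from B3LYP-D3(BJ)/def2-SVP in the gas phase, and a barrier is counted from the minimum at the reactant end of the path. The calculation gives a 98.5 kcal/mol barrier in electronic energy above the minimum at the reactant end of the path at ωB97M-V/def2-TZVP//B3LYP-D3(BJ)/def2-SVP in the gas phase. For the two ends of the path it gives a reaction energy of 15.1 kcal/mol in electronic energy between the minima at the two ends of the path at ωB97M-V/def2-TZVP//B3LYP-D3(BJ)/def2-SVP in the gas phase.

We can now go through the items one by one. On the barrier: the blind forecast of 75.0 kcal/mol for the barrier in electronic energy above the minimum at the reactant end of the path at ωB97M-V/def2-TZVP//B3LYP-D3(BJ)/def2-SVP in the gas phase came out 23.5 kcal/mol too low. On the place of the transition state along the path: the blind forecast that the transition state would be late does not hold: the transition state is central. On the new carbon-carbon contact: the blind forecast of 2.05 Å for C7-C4 at the transition state came out 0.02 Å too long, which counts as a hit. On the bond from carbon to hydrogen: the forecast of 1.40 Å for C7-H7 came out 0.37 Å too short.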